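`CC(O)(O)[NH:6][C:7](=O)[CH3:5]`

Both molecules share one reacting core: N6 carries H6, and N6 is bonded to C7, which carries the carbonyl oxygen and the methyl carbon C5. They differ in the group on N6. In `[CH3:5][C:7](=O)[NH:6]C(C)(O)O` that group is the 1,1-dihydroxyethyl group, a saturated carbon with two hydroxyl groups and a methyl group. In `CC(=O)NN(C)N` it is the 1-methylhydrazinyl group, a nitrogen with a methyl group and an amino group. The change sits directly on a reacting atom.

What must happen in the step? C5-H6 forms, N6-H6 breaks, C5-C7 breaks and N6-C7 rises to a double bond, with the reacting atoms in a ring of four atoms at the transition state. The products are `C` and, for the two members, `CC(O)(O)N=C=O` and `CN(N)N=C=O`.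

What would the change do to the barrier? From the structures one would expect the barrier to depend on how easily N6 gives up its hydrogen and begins its double bond to C7. The forecaster reasoned that the two oxygens of the 1,1-dihydroxyethyl group would pull electron density inductively and polarise N6-H6. It reasoned that the extra nitrogen of the 1-methylhydrazinyl group would act as a donor and make that hydrogen less acidic. The forecaster expected lone-pair repulsion between the two bonded nitrogens to grow as N6 flattened. The forecaster concluded that the 1,1-dihydroxyethyl member would have the lower barrier, and it guessed a size for the gap.

What follows is electronic energy at ωB97M-V/def2-TZVP on geometries from B3LYP-D3(BJ)/def2-SVP in the gas phase wherever nothing else is named, with each barrier counted from the minimum at the reactant end of the path. The blind forecast that the 1,1-dihydroxyethyl member would have the lower barrier does not hold: the barrier in electronic energy above the minimum at the reactant end of the path at ωB97M-V/def2-TZVP//B3LYP-D3(BJ)/def2-SVP in the gas phase for the 1,1-dihydroxyethyl member, 89.4 kcal/mol, is higher than that for the 1-methylhydrazinyl member, 86.1 kcal/mol. On the size of the gap, the blind forecast of 3.0 kcal/mol for the gap by which the 1,1-dihydroxyethyl member would lie below the other, both barriers taken in electronic energy above the minimum at the reactant end of the path at ωB97M-V/def2-TZVP//B3LYP-D3(BJ)/def2-SVP in the gas phase, came out 6.3 kcal/mol too large. In the calculation, the barrier in electronic energy above the minimum at the reactant end of the path at ωB97M-V/def2-TZVP//B3LYP-D3(BJ)/def2-SVP in the gas phase of the 1,1-dihydroxyethyl member lies 3.3 kcal/mol above that of the 1-methylhydrazinyl member.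

How far have the bonds come at each transition state? The charges are IAO charges and the bond orders are of Wiberg's kind, in the IAO basis, at B3LYP-D3(BJ)/def2-SVP. The group stands on N6. The bonds to ask about are N6-H6, then C5-C7 and C5-H6. The two members are about the same in the share of its change in bond order that C5-H6 has made, the share of its change in bond order that N6-H6 has made, the share of its change in bond order that C5-C7 has made and the charge on C5, all at the transition state. Of the two breaking bonds, at the transition state of the 1-methylhydrazinyl member, N6-H6 and C5-C7 are about equally far along. Seen along the path, the transition state is central in both members.

What charges do the reacting atoms carry? At the atom that carries the changed group, the charge on N6 at the transition state of the 1,1-dihydroxyethyl member, -0.45 e, is more negative than that at the transition state of the 1-methylhydrazinyl member, -0.34 e. At the migrating hydrogen, the charge on H6 at the transition state of the 1-methylhydrazinyl member, 0.28 e, is more negative than that at the transition state of the 1,1-dihydroxyethyl member, 0.32 e. At the carbonyl carbon, the charge on C7 at the transition state of the 1,1-dihydroxyethyl member, 0.48 e, is more positive than that at the transition state of the 1-methylhydrazinyl member, 0.45 e.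

Where does each step end? The reaction energy in electronic energy between the minima at the two ends of the path at ωB97M-V/def2-TZVP//B3LYP-D3(BJ)/def2-SVP in the gas phase for the 1,1-dihydroxyethyl member, 18.3 kcal/mol, is lower than that for the 1-methylhydrazinyl member, 21.7 kcal/mol.

One more pair of barriers remains. Next comes a barrier of 88.6 kcal/mol in electronic energy above the minimum at the reactant end of the path at B3LYP-D3(BJ)/def2-SVP in the gas phase for the 1,1-dihydroxyethyl member. Beside it stands a barrier of 83.0 kcal/mol in electronic energy above the minimum at the reactant end of the path at B3LYP-D3(BJ)/def2-SVP in the gas phase for the 1-methylhydrazinyl member.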